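The bonds to make and break, read from `O=[N+]([O-])c1ccc(-c2ccc[c:5]([N+:3]#[C-:7])c2)cc1>>O=[N+]([O-])c1ccc(-c2ccc[c:5]([C:7]#[N:3])c2)cc1`: C5-C7 forms and C5-N3 breaks. The step drawn here, read from left to right, is a rearrangement of an isocyanide to a nitrile.

Notes on the left side first. `[C-:7]#[N+:3][c:5]1cccc(-c2ccc([N+](=O)[O-])cc2)c1` is a biphenyl: two six-membered carbon rings joined by one single bond between ring carbons. One ring carries a nitro group para to that ring-ring bond. That ring holds no labelled atom, and none of its bonds changes as drawn. The nitro group has its own pair of formal charges, plus on nitrogen and minus on one oxygen. The other ring carries the reacting group at C5, meta to the ring-ring bond. C5 is a ring carbon, and its one bond out of the ring goes to N3. Both ring neighbours of C5 carry a hydrogen, with no substituent next to the reacting carbon. N3 has a triple bond to C7 and a formal plus charge. C7 is the terminal atom of the group: it is bonded to N3 alone, has a formal minus charge, and carries no hydrogen or substituent. The whole molecule is neutral.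

One molecule stands on each side of the arrow, and no partner is drawn. The triple bond between the two atoms of the group is there in both structures. New in `[N:3]#[C:7][c:5]1cccc(-c2ccc([N+](=O)[O-])cc2)c1` is the C5-C7 bond: C5 now bears C7, C7 has the triple bond to N3, N3 is the terminal atom, and neither carries a formal charge. This is a cyano group at the same ring position.

Electronic energies in the gas phase, barriers from the reactant at its lowest located minimum; both levels on geometries from B3LYP-D3(BJ)/def2-SVP. Between B3LYP-D3(BJ)/def2-SVP and B3LYP-D3(BJ)/def2-TZVP this step's barrier moves by -2.8 kcal/mol: from 42.2 kcal/mol to 39.4 kcal/mol. Its class, 192 steps computed alike, has a median of -2.8 kcal/mol for that change, with eight of ten from -3.4 kcal/mol to -2.5 kcal/mol: this step lies inside that span. A next step of this class computed alike: its barrier at B3LYP-D3(BJ)/def2-SVP plus the class's median, give or take 0.6 kcal/mol, is what to expect at B3LYP-D3(BJ)/def2-TZVP: it held in eight of ten or more of these steps. For this step too the sum came within the allowance: 39.4 kcal/mol, 0.0 kcal/mol from its barrier at B3LYP-D3(BJ)/def2-TZVP.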